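Question: along what path does the step `C[N:7]([O:5]N)[CH:6](C)[CH:1]=O>>C/[N:7]=[CH:6]/C.N[O:5][CH:1]=O` run, where does its transition state lie, and how high is its barrier?

In the reactant `C[CH:6]([CH:1]=O)[N:7](C)[O:5]N`, C6 bears a methyl group, a hydrogen and the aldehyde group whose carbon is C1. N7 bears a methyl group and is joined to C6 and to O5. O5 in turn bears an amino group. So C1, C6, N7 and O5 form a chain of four atoms, and C1 and O5, its two ends, are the atoms that must join. Reading the two sides of the arrow, C1-O5 forms, C6-C1 breaks, N7-O5 breaks and C6-N7 rises to a double bond. The fragments are `C/[CH:6]=[N:7]/C`, which keeps the methyl groups on C6 and N7, and `N[O:5][CH:1]=O`, in which O5 links the amino group to C1. The reacting atoms form a ring of four atoms at the transition state.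

From these structures the forecaster reasoned that a tight four-centre array would overlap poorly. It expected a high barrier on that account. The forecaster reasoned that N7-O5 would be the weakest link and would stretch first. O5 should then attack C1, with C6-C1 lengthening last. The forecaster concluded that the path would run in two stages, a loosening of N7-O5 and then C1-O5 formation with C6-C1 cleavage. It expected considerable N7-O5 cleavage and incomplete C1-O5 formation at the saddle point, and it judged the transition state central.

The calculation takes over here. What follows is electronic energy at B3LYP-D3(BJ)/def2-SVP in the gas phase wherever nothing else is named, with each barrier counted from the minimum at the reactant end of the path. Bond orders are Wiberg bond orders in the IAO basis.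

Start with C1, O5 and N7: at 25% of the stretch of the path in which the bonds change the electronic energy at B3LYP-D3(BJ)/def2-SVP in the gas phase is 20.8 kcal/mol above the minimum at the reactant end of the path, with C1-O5 at 2.03 Å (bond order 0.19), C6-C1 at 1.56 Å (0.91), N7-O5 at 1.79 Å (0.72).

Where does the transition state lie? The transition state comes at 57% of the stretch of the path in which the bonds change. The blind forecast that the transition state would be central holds: judged by how far the bond changes have come, the transition state is central.

The saddle point carries a barrier in electronic energy above the minimum at the reactant end of the path at B3LYP-D3(BJ)/def2-SVP in the gas phase that comes to 42.4 kcal/mol. Beside it stands a barrier in electronic energy above the minimum at the reactant end of the path at ωB97M-V/def2-TZVP//B3LYP-D3(BJ)/def2-SVP in the gas phase that comes to 50.2 kcal/mol. The blind forecast of 38.0 kcal/mol for the barrier in electronic energy above the minimum at the reactant end of the path at B3LYP-D3(BJ)/def2-SVP in the gas phase came out 4.4 kcal/mol too low.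

Do the bonds change together or one after the other? N7-O5 reaches half of its change at 51% of the stretch of the path in which the bonds change, C1-O5 reaches half of its change at 57% of that stretch, and C6-C1 reaches half of its change at 63% of that stretch. At the transition state, N7-O5 is further along than C6-C1. Turning to the sequence, the blind forecast that N7-O5 would change before C1-O5 along the path has the numbers leaning its way: they put N7-O5 ahead, though not by enough on every measure for a firm call. For the shape of the path, the forecast that the path would run in two stages does not hold: along the path the bonds change in one stage.

Back at C1, O5 and N7, at 98% of the stretch of the path in which the bonds change the electronic energy at B3LYP-D3(BJ)/def2-SVP in the gas phase is 7.4 kcal/mol below the minimum at the reactant end of the path, with C1-O5 at 1.38 Å (bond order 1.05), C6-C1 at 2.21 Å (0.08), N7-O5 at 2.27 Å (0.01). The point at 98% of that stretch is not the path's end: its energy stands 32.1 kcal/mol above the minimum at the product end of the path. The step shows a -39.5 kcal/mol reaction energy in electronic energy between the minima at the two ends of the path at B3LYP-D3(BJ)/def2-SVP in the gas phase.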